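How does the step `C1C[C:1](=[O+:9][O-:3])C1.C1CC1C[OH:8]>>C1C[C:1]([O:9][OH:3])([O:8]CC2CC2)C1` run, bond by bond, and how high is its barrier?

Two bonds form, C1-O8 and O3-H8, and one breaks, O8-H8. As drawn, from left to right, this step is an addition of the O-H bond of a single water or alcohol molecule across a carbonyl oxide, computed in the gas phase. Partner A is `[O-:3][O+:9]=[C:1]1CCC1`, which bears C1, O3 and O9, and partner B is `[OH:8]CC1CC1`, which bears H8 and O8. Partner A carries a four-membered carbon ring. The ring carbon C1 is double-bonded to O9, which bears a formal positive charge, and O9 is bonded to O3, which bears a formal negative charge. In partner B, a methylene group links the hydroxyl oxygen to a three-membered carbon ring. H8 moves from O8 to O3, while O8 attaches to C1. C1-O9 drops to a single bond. In the product, C1 bears O8 and O9 as well as its two ring neighbours, and the former H8 sits on O3 at the end of the chain through O9.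

The open questions concern the saddle point. How long are the reacting bonds there, and how far has each one come? The optimised structure shows a single imaginary frequency of 369i cm-1 and 1.99 Å for C1-O8 and 1.48 Å for O3-H8 and 1.07 Å for O8-H8 at the transition state. The hydrogen's two end points on the path are an O8-H8 distance of 0.99 Å at the reactant end of the path and an O3-H8 distance of 0.97 Å at the product end of the path.

To measure progress, by bond order is meant the Wiberg bond order in the IAO basis, by charge the IAO charge, at B3LYP-D3(BJ)/def2-SVP. C1-O8 stands at 33% of its change in bond order at the transition state, O3-H8 stands at 21% of its change in bond order and O8-H8 stands at 20% of its change in bond order. What of the two bonds at H8? O3-H8 and O8-H8 are about equally far along at the transition state, and along the path O3-H8 and O8-H8 change together. Where does the saddle point lie between the two ends? The three forming and breaking bonds have made 25% of their change in bond order on average at the transition state, and the transition state is early. The path runs in one stage.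

Which partner gives electrons? Partner B has given up 0.07 e of charge at the transition state, and partner A has taken up 0.07 e of charge at the transition state.

Energies come next, and unless something else is named, barriers are counted from the complex of the two partners and given in electronic energy, in the gas phase, at ωB97M-V/def2-TZVP//B3LYP-D3(BJ)/def2-SVP. What does it cost to bend each partner into shape? In the calculation, the electronic distortion energy of partner B at B3LYP-D3(BJ)/def2-SVP in the gas phase, 5.9 kcal/mol, is smaller than that of partner A, 13.2 kcal/mol. Set beside these costs stands an electronic interaction energy of -32.3 kcal/mol between the two distorted partners at the transition state at B3LYP-D3(BJ)/def2-SVP in the gas phase.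

How high is the step, and where does it end? The step has a barrier that comes to 5.3 kcal/mol above the complex of the two partners, in electronic energy at ωB97M-V/def2-TZVP//B3LYP-D3(BJ)/def2-SVP in the gas phase. Its end point comes with a -36.9 kcal/mol reaction energy between the minima at the two ends of the path, in electronic energy at ωB97M-V/def2-TZVP//B3LYP-D3(BJ)/def2-SVP in the gas phase.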